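The problem: in `[H]/N=[CH:5]/C(O)(O)C[OH:1]>>[H]/N=[C:5]1/C(O)(O)C[O:1]1.[H][H]` a single molecule gives up molecular hydrogen and closes a ring. How high is the barrier, and where between the two sides does the transition state stand? The convention for the reply comes next.

Unless something else is named, an energy here is an electronic energy at B3LYP-D3/TZVP in the gas phase, and a barrier is counted from the reactant as the data set optimised it on its own. The energies are the RGD1 data set's own, at B3LYP-D3/TZVP; the set assigned the saddle point to this reaction with a trained classifier and reports no path followed from it at a DFT level; bond orders and charges are ours, at B3LYP-D3(BJ)/def2-SVP on the data set's geometries.

Which bonds change? In the reactant `[H]/N=[CH:5]/C(O)(O)C[OH:1]` the imine carbon C5 carries the hydrogen H5, and the hydroxyl oxygen O1 at the far side of the chain carries H1. Between reactant and products C5-H5 breaks and O1-H1 breaks, while H1-H5 forms and C5-O1 forms. The products are `[H]/N=C1\OCC1(O)O` and `[H][H]`.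

Which ring closes? C5 is bonded to the diol carbon, that carbon to the methylene carbon, and the methylene carbon to O1. The new carbon-oxygen bond therefore closes a ring of four atoms, with the imine double bond outside it.

What kind of transition state is this? The four reacting atoms C5, H5, H1 and O1 themselves form a ring of four atoms at the saddle point.

What would one expect for the barrier from the structures alone? The forecaster reasoned that two strong single bonds would have to give way while two new bonds are only being made. It thought the overlap in so tight a four-atom arrangement should be poor. The forecaster judged that the imine carbon would offer the oxygen little to attack (probably a mistake, since that carbon is the molecule's electrophilic site), and that the small ring being closed should add to the cost. A very high barrier was expected.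

The calculation gives a barrier of 93.9 kcal/mol in electronic energy at B3LYP-D3/TZVP in the gas phase (above the reactant as the data set optimised it on its own). On the height: the blind forecast of 78.0 kcal/mol for the barrier in electronic energy at B3LYP-D3/TZVP in the gas phase (above the reactant as the data set optimised it on its own) came out 15.9 kcal/mol too low.

What lies on the other side? The calculation gives a reaction energy of 37.0 kcal/mol in electronic energy at B3LYP-D3/TZVP in the gas phase (between the molecules of the two sides, each as the data set optimised it on its own). For the back reaction it gives a reverse barrier of 56.9 kcal/mol in electronic energy at B3LYP-D3/TZVP in the gas phase (above the separate products, each as the data set optimised it on its own).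

How long are the bonds to H5 at the saddle point? The forecaster expected the bond from carbon to H5 to be considerably stretched. It reasoned that a hydride-like hydrogen on carbon and a protic hydrogen on oxygen should already sit close to each other.

The saddle point of the calculation shows lengths of 0.96 Å for H1-H5 and 1.77 Å for C5-O1 and 1.56 Å for C5-H5 and 1.35 Å for O1-H1 at the transition state. On the breaking bond: the forecast of 1.50 Å for C5-H5 came out 0.06 Å too short, which counts as a hit. On the new bond between the hydrogens: the forecast of 0.98 Å for H1-H5 came out 0.02 Å too long, which counts as a hit.

How far has each bond come? A word on the measures: the charges are IAO charges and the bond orders are of Wiberg's kind, in the IAO basis, at B3LYP-D3(BJ)/def2-SVP on the data set's geometries. For the two breaking bonds, C5-H5 has made 66% of its change in bond order at the transition state, and O1-H1 has made 65% of its change in bond order. For the two forming bonds, H1-H5 has made 43% of its change in bond order, and C5-O1 has made 49% of its change in bond order. Around C5 and H5 two comparisons can be made: at the transition state, C5-H5 is further along than H1-H5, and at the transition state, C5-O1 is less advanced than C5-H5.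

Do the two hydrogens differ in charge? The calculation puts -0.08 e on H5 at the transition state and 0.23 e on H1.

Where does the transition state stand as a whole? The calculation finds that on average the four forming and breaking bonds stand at 56% of their change in bond order, with a synchronicity of 0.88 at the transition state. On its position: the saddle point is central.

The answer: a barrier of 93.9 kcal/mol in electronic energy at B3LYP-D3/TZVP in the gas phase (above the reactant as the data set optimised it on its own); a central transition state.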